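How far along its path does the saddle point of this step lie, and does the step go with its class?

Begin at the reactant end of the path, before any bond has started to change. The step as drawn is `CO/[C:9]([CH:7]=[CH2:6])=[CH:3]/[CH:5]=[C:8]=O>>CO[C:9]1=[CH:7][CH2:6][C:8](=O)[CH:5]=[CH:3]1`. As drawn, from left to right, this step is a six-electron ring closure of a dienylketene to a cyclohexa-2,4-dienone.

Walk along the open chain of the reactant atom by atom. C8 is the ketene carbon: it carries the oxygen through one double bond and is joined to C5 through another. C5 bears one hydrogen and is joined by a single bond to C3, which also bears one hydrogen. C3 is doubly bonded to C9. C9 is the branching point: it carries the methoxy group and is joined by a single bond to C7. C7 bears one hydrogen and is doubly bonded to C6, and C6 is a terminal methylene with two hydrogens. The carbon chain therefore runs C8, C5, C3, C9, C7, C6, with C8 and C6 at its two ends.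

Now compare the two structures. C8-C6 is the one new bond, and it joins the two ends of the chain. The product has a ring of six carbons. No bond breaks outright and no atom leaves, so reactant and product are isomers. The remaining changes run along the chain. C8-C5 drops to a single bond. C5-C3 rises to a double bond. C3-C9 drops to a single bond. C9-C7 rises to a double bond. C7-C6 drops to a single bond. The product has two ring double bonds, C5-C3 and C9-C7, and the carbon-oxygen double bond on C8.

Next, look at what stands on the atoms involved. Of the two atoms joined by the new bond, C8 bears the oxygen, and C6 bears two hydrogens in the reactant and in the product. In the product, C8 is a ketone carbon with C5 and C6 as its ring neighbours, and C6 is a ring methylene between C8 and C7. The methoxy group stands on neither of these two atoms. It sits on C9, two bonds from C6 and three bonds from C8 along the chain. C3, C5 and C7 each carry one hydrogen, and the chain has no other substituent.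

Counted from the minimum at the reactant end of the path, the energies are electronic, at B3LYP-D3(BJ)/def2-SVP in the gas phase; how far a bond has come is measured by the share made of its change in Wiberg bond order from end to end of the path. The step has a barrier of 8.6 kcal/mol and a reaction energy of -27.1 kcal/mol. The saddle point in numbers: C8-C6 2.18 Å (bond order 0.30). 30%: so far the forming bond has come at the saddle point; over 94 steps of the class, computed alike, the median is 28%, and the middle eight tenths run from 25% to 29%: this step lies at the upper edge of that span. Halved at the median of their reaction energies, -28.2 kcal/mol, these steps show a median of 27% at the saddle points of the more downhill half and of 28% in the other half: in this class the two halves do not part clearly; this step is of the less downhill half. Its class beside two others computed alike, in the order of their median reaction energies; each gives that median and the median of how far the bonds have come at the saddle points: 149 steps of the kind a 1,3-dipolar cycloaddition of a nitrile imine to an alkyne: -107.9 kcal/mol, 15%; this step's own class, 94 steps: -28.2 kcal/mol, 28%; 152 steps of the kind a [1,5]-sigmatropic shift of a silyl group around a cyclopentadiene ring: +1.4 kcal/mol, 51%.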